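In the ring of `CC(C)C[C:4]1=[CH:1][S:5][C:8](C)(C)[CH:7]=[CH:2]1`, two methyl groups sit on C8, the saturated carbon bonded to S5, and its other ring neighbour C7 carries hydrogen. On the far side of S5 stands C1, which also carries hydrogen and is doubly bonded to C4, and C4 bears an isobutyl group.

As drawn, the step runs `CC(C)C[C:4]1=[CH:1][S:5][C:8](C)(C)[CH:7]=[CH:2]1>>CC(C)C/[C:4]([CH:1]=[S:5])=[CH:2]/[CH:7]=[C:8](C)C`.

As drawn, from left to right, this step is a six-electron ring opening of a 2H-thiopyran, in which the bond from sulfur to the saturated ring carbon breaks, to an open-chain thiocarbonyl compound with a cis middle double bond.

The drawing settles which bonds change: S5-C8 breaks, S5-C1 rises to a double bond, C4-C1 drops to a single bond, C2-C4 rises to a double bond, C7-C2 drops to a single bond and C8-C7 rises to a double bond.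

The saddle point and the minima on both sides were optimised at B3LYP-D3(BJ)/def2-SVP in the gas phase. Every other level here is a single point on those structures. How high is the barrier at the level of the optimisation, and what is the reaction energy there?

For the numbers, what follows is electronic energy at B3LYP-D3(BJ)/def2-SVP in the gas phase wherever nothing else is named, with each barrier counted from the reactant at its lowest located minimum. The calculation puts the step at a 24.1 kcal/mol barrier at B3LYP-D3(BJ)/def2-SVP in the gas phase, in electronic energy, above the reactant at its lowest located minimum. Between its two ends lies a reaction energy of 10.6 kcal/mol at B3LYP-D3(BJ)/def2-SVP in the gas phase, in electronic energy, between the reactant and the product, each at its lowest located minimum.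

What happens on the same structures when the dispersion term is left out? That level is B3LYP/def2-SVP. Single points on the same geometries come to a 24.0 kcal/mol barrier at B3LYP/def2-SVP//B3LYP-D3(BJ)/def2-SVP in the gas phase, in electronic energy, above the reactant at its lowest located minimum. At B3LYP-D3(BJ)/def2-SVP, in electronic energy, the D3(BJ) dispersion term moves the barrier, counted from the reactant at its lowest located minimum, by 0.1 kcal/mol, which counts as about the same. For the two ends of the step, this level gives a reaction energy of 6.9 kcal/mol at B3LYP/def2-SVP//B3LYP-D3(BJ)/def2-SVP in the gas phase, in electronic energy, between the reactant and the product, each at its lowest located minimum.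

What does a second functional make of this saddle point? At M06-2X/6-31G(d), the single points yield a 29.9 kcal/mol barrier at M06-2X/6-31G(d)//B3LYP-D3(BJ)/def2-SVP in the gas phase, in electronic energy, above the reactant at its lowest located minimum. Set against the level of the optimisation, from B3LYP-D3(BJ)/def2-SVP to M06-2X/6-31G(d)//B3LYP-D3(BJ)/def2-SVP the barrier, counted from the reactant at its lowest located minimum, rises by 5.8 kcal/mol; both barriers are in electronic energy in the gas phase. The two minima are separated by a reaction energy of 14.8 kcal/mol at M06-2X/6-31G(d)//B3LYP-D3(BJ)/def2-SVP in the gas phase, in electronic energy, between the reactant and the product, each at its lowest located minimum.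

Keeping that functional and changing the basis set leads to M06-2X/def2-TZVP. What does this level give? Its single points yield a 30.7 kcal/mol barrier at M06-2X/def2-TZVP//B3LYP-D3(BJ)/def2-SVP in the gas phase, in electronic energy, above the reactant at its lowest located minimum. Again set against the level of the optimisation, from B3LYP-D3(BJ)/def2-SVP to M06-2X/def2-TZVP//B3LYP-D3(BJ)/def2-SVP the barrier, counted from the reactant at its lowest located minimum, rises by 6.6 kcal/mol; both barriers are in electronic energy in the gas phase. The two minima here are separated by a reaction energy of 15.4 kcal/mol at M06-2X/def2-TZVP//B3LYP-D3(BJ)/def2-SVP in the gas phase, in electronic energy, between the reactant and the product, each at its lowest located minimum.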